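Read the drawn structures: `c1([c:1]c(c(cc1)/C=N/NC=O)OC[CH:2]=[CH2:4])NS(=O)(=O)c1ccc(cc1)-c1ccccc1>>[CH:2]1COc2[c:1](c(NS(=O)(c3ccc(-c4ccccc4)cc3)=O)ccc2/C=N/NC=O)[CH2:4]1`

C1 is the ring carbon that carries the unpaired electron, and it bears no hydrogen. On one side of it stands the ring carbon that holds the sulfonamide nitrogen, with its biphenyl sulfonyl group. On the other side stands the ring carbon that holds the ether oxygen. That oxygen leads through a methylene group to C2, and C2 is double-bonded to the terminal methylene carbon C4. The formyl hydrazone chain sits on the next ring carbon beyond the oxygen-bearing one.

Which bonds have to change? C4-C1 forms, and C4-C2 drops to a single bond. In the product, the unpaired electron is drawn on C2. As drawn, the step is a closure of a six-membered ring by an aryl radical onto an allyl group.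

How far apart are the two carbons at the transition state? The optimised structure has C4-C1 measuring 2.36 Å in the transition structure, and the new bond in the product shows C4-C1 measuring 1.51 Å at the end of the path.

What happens to the double bond of the allyl group? The computed structures give a C4-C2 length of 1.32 Å at the reactant end of the path, a C4-C2 distance of 1.34 Å at the transition state and a C4-C2 distance of 1.49 Å at the product end.

How high is the barrier to this ring closure? The source of both energies and geometries is a neural network potential named OrbMol v2. For the energies, gas-phase electronic energy is meant, counted from the minimum at the start of the path. The closure of the ring faces a barrier of 6.5 kcal/mol. The barrier belongs to a single initial conformer.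

Where does the step finish in energy? For the whole step, the calculation yields a reaction energy of -37.9 kcal/mol from the first minimum to the last. The potential mimics ωB97M-V in def2-TZVPD.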